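We begin with what the forecaster could see: the drawn structures and the bonds that change. It could see no number from the calculation, and for a moment we stand at the board in that same position. The step as drawn is `C1(O)C=C[C@H]2[C@@H](C=1)OC([C@@]([NH+:3]1CCCC1)(OCC(F)(F)F)[O-:9])=CC2=O.c1[nH:4][c:8](=[O:2])ccc1>>[OH:9][C@@]([N:3]1CCCC1)(C1=CC([C@@H]2[C@@H](C=C(O)C=C2)O1)=O)OCC(F)(F)F.[c:8]1([OH:2])cccc[n:4]1`. On the left, the substrate has one carbon with four neighbours: O9 with a negative formal charge, N3 with a positive formal charge, the oxygen of a trifluoroethoxy group, and a ring carbon. N3 sits in a five-membered ring and carries H3. The pyridone has H4 on N4, and O2 is doubly bonded to C8. On the right, O9 carries the former H4, N3 has lost its formal charge, and the former H3 sits on O2. Two bonds form, O9-H4 and H3-O2, and two break, N3-H3 and N4-H4. The step is a proton relay by way of 2-pyridone that turns a zwitterionic tetrahedral adduct into the neutral one.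

What would the forecaster make of this? The forecaster judged the charge-separated substrate to be very high in energy. It thought the alkoxide oxygen O9 a strong base. It argued that N3 with H3 should be a fairly strong acid, because the lone pair of N3 would be wanted back on a carbon bearing two oxygens. It concluded that ending the charge separation should make the step strongly downhill. It pictured the transfer running through a prearranged ring, and it expected the barrier to come from the ring tightening and from the coordination of the two transfers. For the lengths, the forecaster reasoned that the alkoxide was the strongest driving force. It expected H4 to move to O9 ahead of H3 moving to O2. It pictured a transition state with H4 largely delivered to O9 and with H3 only beginning to move. Then O9-H4 should be only moderately stretched beyond a normal hydroxyl bond. N4-H4 should be well broken, though it should remain a strong contact.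

We turn to the calculation. The origin of both energies and geometries is a neural network potential named OrbMol v2. Numbers mean gas-phase electronic energy, counted from the reactant-side minimum, except where stated; at the start of the path the molecules form a single complex. How high is the climb? The calculation arrives at a barrier of 6.0 kcal/mol. The blind forecast of 3.0 kcal/mol for the barrier turned out 3.0 kcal/mol too low. The barrier is that of a single starting conformer.

Now we go through the saddle point itself, proton by proton. The Wiberg bond orders come from GFN2-xTB. We take H4 and write down O9-H4 measuring 0.99 Å at the product end of the path. Next to it on the board go an O9-H4 bond order of 0.50 at the saddle point, with O9-H4 at 1.16 Å at the transition state. The guess of 1.10 Å for O9-H4 came out 0.06 Å too short.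

Now for H3 and the oxygen that receives it, we note H3-O2 of length 1.00 Å at the end of the path. Beside it stand an H3-O2 bond order of 0.25 in the transition state, with H3-O2 of length 1.41 Å at the saddle. Setting the two new bonds side by side, O9-H4 at the saddle, 1.16 Å, is shorter than H3-O2, 1.41 Å. On the pyridone, the ring carbon bound to that oxygen comes with an O2-C8 bond order of 1.38 at the saddle point.

For the bond between N3 and H3 we write N3-H3 measuring 1.04 Å at the path's reactant end. Under it go an N3-H3 bond order of 0.63 in the transition structure, with N3-H3 measuring 1.13 Å at the saddle point.

The remaining bond joins N4 and H4, and the board gets N4-H4 measuring 1.05 Å at the path's reactant end. On the same line we add an N4-H4 bond order of 0.36 at the transition state, with an N4-H4 separation of 1.35 Å at the transition state. The forecast of 1.42 Å for N4-H4 lay 0.07 Å too long. The potential approximates ωB97M-V with def2-TZVPD. One shift fitted to DFT on related steps lowered the energy of the saddle point by three tenths of a kcal/mol.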